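`C/[CH:5]=[CH:6]/CO.C[C:10](=[O:8])[O:7][OH:9]>>C[C@@H:5]1[C@@H:6](CO)[O:9]1.C[C:10]([OH:8])=[O:7]`

`C/[CH:5]=[CH:6]/CO.FC(F)(F)[C:10](=[O:8])[O:7][OH:9]>>C[C@@H:5]1[C@@H:6](CO)[O:9]1.FC(F)(F)[C:10]([OH:8])=[O:7]`

Each of the two reactions drawn here, read from left to right, is an epoxidation of an alkene by a peracid (the Prilezhaev reaction).

The group on C10 of the peracid is the one change: a methyl group in the methyl member, a trifluoromethyl group in the trifluoromethyl member. The oxidant of the methyl member is peracetic acid, that of the trifluoromethyl member trifluoroperacetic acid. The alkene is crotyl alcohol in both, its double bond C5-C6 carrying a methyl group on C5 and a hydroxymethyl group on C6. The bond changes are the same in both members. The outer peroxide oxygen O9 goes over to the alkene: C5-O9 forms and C6-O9 forms, while C5-C6 drops to a single bond. O9-O7 breaks and O9-H9 breaks, and the hydrogen ends up on the carbonyl oxygen, where H9-O8 forms. In the acid part, O7-C10 rises to a double bond and C10-O8 drops to a single bond. The changed group sits on C10, next to O7 and O8, and on neither alkene carbon. Both members give the same epoxide, with C5, C6 and O9 in the ring, the methyl group on C5 and the hydroxymethyl group on C6. The other product is acetic acid in the methyl member and trifluoroacetic acid in the trifluoromethyl member.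

A gap is called only where it is larger than 1.0 kcal/mol; no structure is optimised anew for either level: the geometries are those of B3LYP-D3(BJ)/def2-SVP; the barriers are given in electronic energy, in the gas phase; the zero of both barriers is the separated molecules.

For the methyl member the barrier at M06-2X/def2-TZVP is 23.4 kcal/mol, for the trifluoromethyl member it is 16.9 kcal/mol; the trifluoromethyl member's is the lower by 6.5 kcal/mol.

The barriers at ωB97M-V/def2-TZVP are 19.4 kcal/mol for the methyl member and 13.2 kcal/mol for the trifluoromethyl member; the gap is 6.2 kcal/mol, and the lower barrier is the trifluoromethyl member's.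

Going from M06-2X/def2-TZVP to ωB97M-V/def2-TZVP, the barrier of the methyl member moves by -4.0 kcal/mol, that of the trifluoromethyl member by -3.7 kcal/mol; the gap, the trifluoromethyl member's barrier less the methyl member's, goes from -6.5 kcal/mol to -6.2 kcal/mol: a move of 0.3 kcal/mol.

Taking the counted pairs of the class together, 570 pairs of 412 reactions, a single barrier moves by a median of 4.1 kcal/mol, the gap of a pair by a median of 0.2 kcal/mol, signs left aside; eight of ten gaps stay within 0.5 kcal/mol; among the 443 pairs with a called gap at M06-2X/def2-TZVP the order is the same at ωB97M-V/def2-TZVP for 422, the other way round for none and too close to call for 21; the count takes in this pair too.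

When a further pair of the class is taken up, the gap at M06-2X/def2-TZVP stands for the gap at ωB97M-V/def2-TZVP, give or take 0.5 kcal/mol in eight cases of ten; the barriers themselves move at least twice as far: 4.1 kcal/mol in the median against 0.2 kcal/mol; these numbers leave aside how near either level comes to the truth.

Here the gap moves by 0.3 kcal/mol, which is within the allowance of 0.5 kcal/mol; the order of the two holds, with the trifluoromethyl member the lower at M06-2X/def2-TZVP as at ωB97M-V/def2-TZVP.

How often such an estimate holds was counted on some computed cases of the class; for further cases it may hold less often.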